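Let us look at what hangs where in `Clc1ccc(/[CH:8]=[CH:4]/[CH2:2][B:9]2OCCO2)cc1>>Clc1ccc([C@H:8]([CH:4]=[CH2:2])[B:9]2OCCO2)cc1`. On the left, the boron B9 carries two oxygens, tied to each other by a two-carbon bridge, and its third bond runs to C2, a methylene carbon. C2 is joined to C4, and C4 is double-bonded to C8. C8 carries one hydrogen and a para-chlorophenyl ring. On the right, B9 stands on C8, which holds the aryl ring, its hydrogen, the boron and C4, while C2 and C4 make up a terminal vinyl group. Reading the drawing, we see that B9-C2 breaks, B9-C8 forms, C2-C4 rises to a double bond and C4-C8 drops to a single bond. The step drawn here, read from left to right, is a 1,3-borotropic shift of an allylboron compound.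

How high is the saddle point of this step, and how far does that number differ from level to level? We work with one set of geometries: the saddle point and the minima on both sides are optimised at B3LYP-D3(BJ)/def2-SVP in the gas phase, and every other level is a single point on those geometries. For the energies, barriers are counted from the reactant at its lowest located minimum; unless something else is named they are given in electronic energy, in the gas phase, at B3LYP-D3(BJ)/def2-SVP.

We take the shifts first, and we begin by changing only the basis set. Set against B3LYP-D3(BJ)/def2-SVP, B3LYP-D3(BJ)/def2-TZVP//B3LYP-D3(BJ)/def2-SVP raises the barrier, counted from the reactant at its lowest located minimum, by 2.3 kcal/mol, both in electronic energy in the gas phase. Now we bring in a second functional, on each of our two basis sets in turn. Set against B3LYP-D3(BJ)/def2-SVP, PBE0-D3(BJ)/def2-SVP//B3LYP-D3(BJ)/def2-SVP lowers the barrier, counted from the reactant at its lowest located minimum, by 4.9 kcal/mol, both in electronic energy in the gas phase. With the other basis set, set against B3LYP-D3(BJ)/def2-SVP, PBE0-D3(BJ)/def2-TZVP//B3LYP-D3(BJ)/def2-SVP lowers the barrier, counted from the reactant at its lowest located minimum, by 3.2 kcal/mol, both in electronic energy in the gas phase. One level remains on our board, with a functional and a basis set of its own. Set against B3LYP-D3(BJ)/def2-SVP, M06-2X/6-31G(d)//B3LYP-D3(BJ)/def2-SVP lowers the barrier, counted from the reactant at its lowest located minimum, by 3.9 kcal/mol, both in electronic energy in the gas phase.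

What are the barriers themselves? We keep the same order, and we begin at the geometry's own level. For this rearrangement of B9, the calculation gives a 42.0 kcal/mol barrier in electronic energy above the reactant at its lowest located minimum at B3LYP-D3(BJ)/def2-SVP in the gas phase. Changing the basis set, we write down a 44.3 kcal/mol barrier in electronic energy above the reactant at its lowest located minimum at B3LYP-D3(BJ)/def2-TZVP//B3LYP-D3(BJ)/def2-SVP in the gas phase. The second functional brings a 37.1 kcal/mol barrier in electronic energy above the reactant at its lowest located minimum at PBE0-D3(BJ)/def2-SVP//B3LYP-D3(BJ)/def2-SVP in the gas phase. Its partner on the other basis set brings a 38.9 kcal/mol barrier in electronic energy above the reactant at its lowest located minimum at PBE0-D3(BJ)/def2-TZVP//B3LYP-D3(BJ)/def2-SVP in the gas phase. The last entry on our board is a 38.1 kcal/mol barrier in electronic energy above the reactant at its lowest located minimum at M06-2X/6-31G(d)//B3LYP-D3(BJ)/def2-SVP in the gas phase.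

And how do the two sides of the step stand against each other? We go through the same order once more, and the list opens with a 6.1 kcal/mol reaction energy in electronic energy between the separate, relaxed molecules of the two sides at B3LYP-D3(BJ)/def2-SVP in the gas phase. Next on the board comes a 6.0 kcal/mol reaction energy in electronic energy between the separate, relaxed molecules of the two sides at B3LYP-D3(BJ)/def2-TZVP//B3LYP-D3(BJ)/def2-SVP in the gas phase. The third entry is a 6.4 kcal/mol reaction energy in electronic energy between the separate, relaxed molecules of the two sides at PBE0-D3(BJ)/def2-SVP//B3LYP-D3(BJ)/def2-SVP in the gas phase. The fourth entry is a 6.3 kcal/mol reaction energy in electronic energy between the separate, relaxed molecules of the two sides at PBE0-D3(BJ)/def2-TZVP//B3LYP-D3(BJ)/def2-SVP in the gas phase. We close the list with a 5.5 kcal/mol reaction energy in electronic energy between the separate, relaxed molecules of the two sides at M06-2X/6-31G(d)//B3LYP-D3(BJ)/def2-SVP in the gas phase.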